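`Fc1ccc([N:2]=[N+:9]=[N-:1])cc1.C[C:3]1=[CH:7]C1`

The ring of atoms in which the bonds change has five members at the saddle point, N2, N9, N1, C7 and C3, in the reaction `Fc1ccc([N:2]=[N+:9]=[N-:1])cc1.C[C:3]1=[CH:7]C1>>C[C@:3]12C[C@H:7]1[N:1]=[N:9][N:2]2c1ccc(F)cc1`. The step drawn here, read from left to right, is a 1,3-dipolar cycloaddition of an azide to an alkene.

The azide is `[N-:1]=[N+:9]=[N:2]c1ccc(F)cc1`: a benzene ring with fluorine on one carbon and, on the carbon opposite, a chain of three nitrogens. N2 is the nitrogen bonded to that ring carbon, N9 is the middle nitrogen with the formal plus charge, and N1 is the end nitrogen with the formal minus charge and no other neighbour. As drawn, N9 is double-bonded to both N2 and N1. The alkene is `C[C:3]1=[CH:7]C1`, a three-membered carbon ring that holds its double bond inside the ring, between C3 and C7. C3 bears a methyl group, C7 bears one hydrogen, and the third ring atom is a methylene carbon bonded to both.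

Each end of the nitrogen chain bonds to one end of the double bond. N2, which carries the aryl group, bonds to C3, which carries the methyl group: N2-C3 forms. N1 bonds to C7, which carries the hydrogen: N1-C7 forms. N2-N9 drops to a single bond, and C3-C7 drops to a single bond.

In the product, `C[C@:3]12C[C@H:7]1[N:1]=[N:9][N:2]2c1ccc(F)cc1`, a new ring runs through N2, N9, N1, C7 and C3 and shares C3-C7 with the three-membered ring. The formal charges are gone. C3 now bears N2 beside its methyl group, C7 bears N1 beside its hydrogen, N2 keeps the aryl group, and N1 is double-bonded to N9.

In this class two molecules meet at the saddle point; level, geometries and harmonic frequencies: B3LYP-D3(BJ)/def2-SVP, gas phase; both barriers count from the separated molecules. The energy that vibrations keep at absolute zero, the zero-point energy, differs between starting point and saddle point: that difference is added. A correction of +0.8 kcal/mol leads from 9.1 kcal/mol in electronic energy to 9.9 kcal/mol with zero-point energy. In the 470 reactions counted for this class the median correction is +1.1 kcal/mol, four in five from +0.9 kcal/mol to +1.4 kcal/mol. For a further reaction of the class: its electronic barrier plus 1.1 kcal/mol, margin 0.3 kcal/mol: enough in at least four of five counted reactions. 9.1 kcal/mol plus 1.1 kcal/mol makes 10.2 kcal/mol; computed: 9.9 kcal/mol; the gap, 0.3 kcal/mol, lies inside the margin.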